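How high is the barrier for this insertion at copper? The answer begins with the drawing of the step: `[CuH:1]<-1<-2(<-[CH2:4]=[CH:3]1Cn1ncc3cnc(COC)n3c1=O)<-[P](CCC[P]2(C)C)(C)C>>[Cu:1]<-1(<-[P](C)(CCC[P]1(C)C)C)[CH2:4][CH2:3]Cn1c(n2c(cnc2COC)cn1)=O`. What happens here is the shift of a hydride from copper to the inner carbon of a bound alkene. At the start, Cu1 carries H1 as a hydride and holds the alkene C3-C4 side-on. Energies and geometries were produced by OrbMol v2, which is a neural network potential; it was trained to reproduce ωB97M-V/def2-TZVPD, and a small network, taught at that level on copper hydride insertions that leave copper on the inner carbon and on like steps at other metals, but on none that leave copper on the end carbon, corrected both geometries and energies. All three points were treated as singlets. The ligands on Cu1 at the start include bis(dimethylphosphino)propane, and both of its phosphorus atoms sit on Cu1, closing a six-membered chelate ring through the propane bridge. Each phosphorus atom also carries two methyl groups. The alkene is a terminal one: C4 is its end carbon, and C3, its inner carbon, carries a methylene link to a ring nitrogen of a fused heterocycle. That ring system joins a five-membered ring to a six-membered ring, with a carbonyl group on the six-membered ring and a methoxymethyl group on the five-membered ring. In the drawing C3-H1 forms, and Cu1-H1 and Cu1-C3 break. At the end, Cu1 still sits on both phosphorus atoms and carries C4 as the carbon of an alkyl chain, and a single bond joins C3-C4. The drawing leaves two matters open. Which carbon of the alkene ends up on Cu1 when the calculation is free to choose? Does the hydride take another group of the molecule first? The direction of addition was fixed by the drawing and not found by the calculation, and the direction that puts Cu1 on C3 is not covered here. No other reactive group of the molecule was tried. The shape of the step can now be followed through the atoms that take part. Cu1-H1 runs from 1.59 Å at the start to 1.62 Å at the saddle, and Cu1-C3 is 2.16 Å at the start and 2.10 Å at the saddle. At the start C3-C4 is 1.36 Å, at the transition state 1.42 Å. C3-H1 is 1.64 Å in the transition state. No bond lengths are quoted for the end, as too few were checked. The energies close the account. Barriers count from the starting form, in gas-phase electronic energy. The step takes a climb of 8.8 kcal/mol to the saddle point. The barrier belongs to a single starting conformer. The end lies 13.3 kcal/mol below the start, which leaves 22.1 kcal/mol for the reverse step. Zero-point energy is left out of the electronic energies, and a hydrogen moves in this step.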